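`O=[S:2]1(=O)[CH2:6][CH:1]=[CH:5][C@H:9]1c1ccc(Br)cc1>>O=[S:2]=O.Brc1ccc(/[CH:9]=[CH:5]/[CH:1]=[CH2:6])cc1`

`O=[S:2]1(=O)[CH2:6][CH:1]=[CH:5][C@H:9]1OC(F)(F)F>>O=[S:2]=O.FC(F)(F)O/[CH:9]=[CH:5]/[CH:1]=[CH2:6]`

Read from left to right, both reactions drawn here are of one class: each is a cheletropic loss of sulfur dioxide from a 3-sulfolene to a diene.

The same ring stands in both reactions: five members, one sulfur and four carbons, with two oxygens on the sulfur and one carbon-carbon double bond. In the labels, S2 is bonded to C6, a methylene carbon, and to C9, a carbon with one hydrogen; C6 is bonded to C1, C1 is double-bonded to C5, and C5 is bonded to C9. Two bonds break in each reaction, C6-S2 and C9-S2, and S2 leaves with its two oxygens as sulfur dioxide. The carbon chain stays whole. C6-C1 rises to a double bond, C5-C9 rises to a double bond, and C1-C5 drops to a single bond. One group is changed, and it stands on C9, an atom that loses its bond to S2. In the 4-bromophenyl member C9 carries a benzene ring with bromine para to C9. In the trifluoromethoxy member C9 carries an oxygen, and that oxygen carries a carbon with three fluorines. Each reaction gives sulfur dioxide and an open diene running C6, C1, C5, C9, with the changed group at the C9 end and the C5-C9 double bond drawn trans.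

A gap is called only where it is larger than 1.0 kcal/mol; each structure is the one optimised at B3LYP-D3(BJ)/def2-SVP, whatever the level of its energy; the barriers are told in electronic energy, in the gas phase; the two barriers have one kind of zero: the reactant at its lowest located minimum.

The barriers at B3LYP/def2-SVP are 14.2 kcal/mol for the 4-bromophenyl member and 15.7 kcal/mol for the trifluoromethoxy member; the 4-bromophenyl member's is the lower by 1.5 kcal/mol.

The 4-bromophenyl member comes to a barrier of 15.7 kcal/mol at B3LYP-D3(BJ)/def2-SVP, the trifluoromethoxy member to one of 16.1 kcal/mol; the gap, 0.4 kcal/mol, is too close to call.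

The 4-bromophenyl member's barrier moves by +1.5 kcal/mol from B3LYP/def2-SVP to B3LYP-D3(BJ)/def2-SVP, the trifluoromethoxy member's by +0.4 kcal/mol; the gap, the trifluoromethoxy member's barrier less the 4-bromophenyl member's, goes from +1.5 kcal/mol to +0.4 kcal/mol: a move of 1.1 kcal/mol.

For the 397 pairs counted in this class, which 293 reactions make up, barriers move by 0.7 kcal/mol in the median, gaps by 0.5 kcal/mol, each taken without its sign; in eight of ten pairs the gap moves by 1.1 kcal/mol at most; 246 of the pairs have a gap that is called at B3LYP/def2-SVP: at B3LYP-D3(BJ)/def2-SVP the order is kept in 192 of these, turned round in none and too close to call in 54; this pair is among those counted.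

When a further pair of the class is taken up, the gap at B3LYP/def2-SVP carries over to B3LYP-D3(BJ)/def2-SVP as it is, within 1.1 kcal/mol in eight cases of ten; the barriers themselves move somewhat further: 0.7 kcal/mol in the median against 0.5 kcal/mol, less than twice as far; what is counted is how the change of level carries through a pair, not the error of either level.

This pair's gap moves by 1.1 kcal/mol, within the 1.1 kcal/mol that eight of ten keep; and the order that is called at B3LYP/def2-SVP cannot be called at B3LYP-D3(BJ)/def2-SVP.

How often such an estimate holds was counted on some computed cases of the class; for further cases it may hold less often.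

With the geometries unchanged, a better level, ωB97M-V/def2-TZVP, gives barriers of 29.4 kcal/mol for the 4-bromophenyl member and 30.3 kcal/mol for the trifluoromethoxy member.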